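`CS[C:8](=[S:9])[O:4][C:1](C)(C)[CH2:7]COC(C)=O>>CS[C:8]([SH:9])=[O:4].CC(=O)OC[CH:7]=[C:1](C)C`

`CS[C:8](=[S:9])[O:4][C:1](C)(C)[CH2:7]C(=O)C(F)(F)F>>CS[C:8]([SH:9])=[O:4].C[C:1](C)=[CH:7]C(=O)C(F)(F)F`

Read from left to right, both reactions drawn here are of one class: each is a Chugaev elimination.

The acetoxymethyl member and the trifluoroacetyl member share one reacting core. Each reactant is a methyl xanthate of a tertiary alcohol. C8 carries a methylthio group, a double bond to S9 and a single bond to O4, and O4 links C8 to C1, a carbon with two methyl groups. C1 is bonded to C7, a methylene carbon that bears H7. In both reactions, the H7-S9 bond forms, while the H7-C7 bond and the C1-O4 bond break. C7-C1 rises to a double bond, O4-C8 rises to a double bond, and C8-S9 drops to a single bond. H7, S9, C8, O4, C1 and C7 form a ring of six atoms at the transition state. The one group that differs stands on C7, an atom that loses a bond. In the acetoxymethyl member, C7 bears a methylene carbon attached to an acetate oxygen. In the trifluoroacetyl member, C7 bears a ketone carbonyl carbon that carries a trifluoromethyl group. Both reactions release the same sulfur fragment, in which C8 holds the methylthio group, a thiol sulfur S9 and a carbonyl oxygen O4. The alkene from the acetoxymethyl member is an allylic acetate, and the alkene from the trifluoroacetyl member is a trifluoromethyl enone.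

The numbers compared are electronic energies in the gas phase; the two barriers have the same kind of zero: the reactant at its lowest located minimum; gaps of 1.0 kcal/mol or less are left uncalled; no structure is optimised anew for either level: the geometries are those of B3LYP-D3(BJ)/def2-SVP.

At B3LYP-D3(BJ)/def2-SVP, the acetoxymethyl member has a barrier of 28.8 kcal/mol and the trifluoroacetyl member one of 26.5 kcal/mol; the trifluoroacetyl member's is the lower by 2.3 kcal/mol.

The acetoxymethyl member comes to a barrier of 25.7 kcal/mol at B3LYP-D3(BJ)/def2-TZVP, the trifluoroacetyl member to one of 24.9 kcal/mol; with 0.8 kcal/mol between the two, the barriers are too close to call.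

The barriers move by -3.1 kcal/mol for the acetoxymethyl member and by -1.6 kcal/mol for the trifluoroacetyl member between B3LYP-D3(BJ)/def2-SVP and B3LYP-D3(BJ)/def2-TZVP; with its sign, as the trifluoroacetyl member's barrier less the acetoxymethyl member's, the gap reads -2.3 kcal/mol and then -0.8 kcal/mol: a move of 1.5 kcal/mol.

Taking the counted pairs of the class together, 117 pairs of 137 reactions, the sizes of the moves have these medians: 1.8 kcal/mol for a barrier, 0.6 kcal/mol for a gap; for eight of ten gaps the move is 1.1 kcal/mol or less; counted over the 85 pairs whose gap is called at B3LYP-D3(BJ)/def2-SVP: the same order at B3LYP-D3(BJ)/def2-TZVP in 68, the other order in none, too close to call in 17; the count takes in this pair too.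

When a further pair of the class is taken up, the gap at B3LYP-D3(BJ)/def2-TZVP is usually found within 1.1 kcal/mol of the gap at B3LYP-D3(BJ)/def2-SVP; a barrier by itself moves by 1.8 kcal/mol in the median, at least twice as far as a gap (0.6 kcal/mol); none of these numbers says how accurate either level is.

Worked on this pair: a move of 1.5 kcal/mol, beyond the allowance of 1.1 kcal/mol; the trifluoroacetyl member has the lower barrier at B3LYP-D3(BJ)/def2-SVP; at B3LYP-D3(BJ)/def2-TZVP the two are too close to call.

How often such an estimate holds was counted on some computed cases of the class; for further cases it may hold less often.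

The barriers are better taken from ωB97M-V/def2-TZVP, which on the same geometries gives 33.5 kcal/mol for the acetoxymethyl member and 33.2 kcal/mol for the trifluoroacetyl member.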